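Start with what sits on the reacting atoms in the reaction as drawn: `C[B:6](C)[CH2:1]/[CH:9]=[CH:4]\c1ccc(C#N)cc1>>C[B:6](C)[C@@H:4](c1ccc(C#N)cc1)[CH:9]=[CH2:1]`. What does B6 carry? Two methyl groups, and as its third substituent the methylene carbon C1. Next to C1 stands C9, which bears a single hydrogen and nothing else, and C9 is joined to C4 by a double bond. And C4? It bears one hydrogen and a para-cyanophenyl group. The double bond is drawn cis, with C1 and the aryl group on the same side of it. The cyano group stands on the aromatic ring, at the position para to C4, and takes no part in the bond changes.

The step drawn here, read from left to right, is a 1,3-borotropic shift of an allylboron compound.

Now let us go through the step itself, and I want you to compare the two sides label by label. Where is B6 on the right? On C4, at the other end of the three-carbon chain. The B6-C4 bond forms. The B6-C1 bond breaks. What happens inside the chain? C1-C9 rises to a double bond. C9-C4 drops to a single bond. That makes four bonds to keep your eye on: one forms, one breaks, and two change their order.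

What stays as it was? The chain C1, C9, C4 is connected in the same sequence on both sides. Both methyl groups remain on B6, and the para-cyanophenyl group remains on C4. Count the neighbours of boron and you find three carbons on the left and three carbons on the right. Neither side carries a formal charge, and the two molecules are isomers.

What does the product look like, then? C1 has become a methylene end, and with C9 it forms a vinyl group. C4 now holds four different groups: the dimethylboryl group, the para-cyanophenyl group, the vinyl group and a hydrogen. C4 is therefore a stereocentre, and the product is drawn with one defined configuration there. The cis double bond of the reactant is gone from the drawing, and the new double bond sits at the far end of the chain, on C1.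

A bond's progress is the share made of its change in Wiberg bond order from end to end of the path; the energies, electronic, in the gas phase, at B3LYP-D3(BJ)/def2-SVP, count from the minimum at the reactant end of the path. 15.9 kcal/mol is the barrier, +4.5 kcal/mol the reaction energy. At the saddle point B6-C4 measures 1.85 Å (bond order 0.55) and B6-C1 measures 1.86 Å (bond order 0.54). 52%: so far, on the mean, the two forming and breaking bonds have come at the saddle point; over 52 steps of the class, computed alike, the median is 54%, and the middle eight tenths run from 51% to 58%: this step lies at the lower edge of that span, within a point of its end. Halved at the median of their reaction energies, +5.4 kcal/mol, these steps show a median of 53% at the saddle points of the less uphill half and of 54% in the other half: within a point of each other: in this class the two halves do not part; this step is of the less uphill half. Three classes, computed alike and ordered by their median reaction energies, each with that median and, behind it, the median of how far the bonds have come at its saddle points: 279 steps of the kind a 1,3-dipolar cycloaddition of a nitrile imine to an alkene: -56.1 kcal/mol, 23%; 96 steps of the kind a Wolff rearrangement: -23.2 kcal/mol, 40%; this step's own class, 52 steps: +5.4 kcal/mol, 54%. Within 4 points of the median of this step's class: there lie eight of ten or more of its steps, and so much a next step of the class has to allow for. At the more reliable ωB97M-V/def2-TZVP the median reaction energy for the Wolff rearrangement would be about -33 kcal/mol in place of -23.2 kcal/mol.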